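`FC(F)(F)[C:5]1=[CH:4][C@@H:7](C2CC2)[O:8]1>>FC(F)(F)[C:5](/[CH:4]=[CH:7]/C1CC1)=[O:8]`

`CO[C@@H:7]1[CH:4]=[C:5](C(F)(F)F)[O:8]1>>CO/[CH:7]=[CH:4]/[C:5](C(F)(F)F)=[O:8]`

Read from left to right, both reactions drawn here are of one class: each is a four-electron ring opening of a 2H-oxete.

The single change between the two drawings is the group on C7: the cyclopropyl member carries a cyclopropyl ring there, joined through one of its carbons, and the methoxy member carries a methoxy group, joined through its oxygen. All the rest of the two reactants is drawn alike. Each reactant has a four-membered ring of one oxygen and three carbons, with one carbon-carbon double bond in it. Going round the ring: O8 is bonded to C5 and C7, C5 is double-bonded to C4, and C4 is bonded to C7. C5 bears a trifluoromethyl group, C4 a hydrogen, and C7 a hydrogen plus the varied group.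

Both members do the same thing to the ring. O8-C7 breaks, and no bond forms between atoms that were apart. C5-C4 drops to a single bond, while O8-C5 and C4-C7 each rise to a double bond. The varied group sits directly on C7, an atom that loses a bond, and it stays attached there. The products are open-chain trifluoromethyl ketones with C5 as the carbonyl carbon and a trans double bond at C4-C7, the varied group on its C7 end.

A gap is called only where it is larger than 1.0 kcal/mol; every barrier below is an electronic energy at B3LYP-D3(BJ)/def2-SVP; both media use one set of geometries, optimised in the gas phase; either member's barrier starts from the reactant at its lowest located minimum.

In the gas phase the calculation gives 17.5 kcal/mol for the cyclopropyl member and 8.6 kcal/mol for the methoxy member; between the two lies a gap of 8.9 kcal/mol, the methoxy member being the lower.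

The cyclopropyl member comes to a barrier of 14.7 kcal/mol in a conductor-like polarizable continuum model of acetonitrile, the methoxy member to one of 5.8 kcal/mol: the methoxy member has the lower barrier, by 8.9 kcal/mol.

Between the gas phase and the conductor-like model of acetonitrile the two barriers move by -2.8 kcal/mol (the cyclopropyl member) and -2.8 kcal/mol (the methoxy member): taken as the methoxy member's barrier less the cyclopropyl member's, the gap is -8.9 kcal/mol before the change and after, the same to the tenth.

With 367 pairs of 263 reactions of this class counted, the same change of medium moves a barrier by 1.8 kcal/mol in the median and a pair's gap by 0.4 kcal/mol, sizes without sign; eight of ten gaps move by 0.9 kcal/mol or less; taken over the 295 pairs whose gap is called in the gas phase: the same order in the conductor-like model of acetonitrile in 286, the other order in none, too close to call in 9; this pair is one of those counted.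

If a further pair of this class is in question, carry the gap over from the gas phase to the conductor-like model of acetonitrile unchanged and allow 0.9 kcal/mol, which covers eight cases of ten; against a gap's 0.4 kcal/mol, a barrier's own median move is 1.8 kcal/mol: twice as much or more; these numbers leave aside how near the continuum model comes to the truth.

For this pair the gap's move is 0.0 kcal/mol: within the 0.9 kcal/mol that covers eight cases of ten; the pair's order holds: the methoxy member has the lower barrier in the gas phase and in the conductor-like model of acetonitrile.

How often such an estimate holds was counted on some computed cases of the class; for further cases it may hold less often.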